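`CC[N-:4]/[N+:6](C)=[N:1]/C.C[CH:5]=[CH2:9]`

The ring I care about has five atoms: N4, N6, N1, C9 and C5. I write the step down as drawn: `CC[N-:4]/[N+:6](C)=[N:1]/C.C[CH:5]=[CH2:9]>>CC[N:4]1[N:6](C)[N:1](C)[CH2:9][C@@H:5]1C`. As drawn, from left to right, this step is a 1,3-dipolar cycloaddition of an azimine to an alkene.

I read the azimine along its chain. N4 carries the formal negative charge and an ethyl group. N6, in the middle, carries the formal positive charge and a methyl group. N1 carries a methyl group and is joined to N6 by a double bond. Now the alkene. C5 carries the methyl group, C9 is the methylene end, and a double bond joins the two. So N4, N6 and N1 come from the azimine, and C5 and C9 come from the alkene.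

Now I connect them. Two bonds form: N1-C9 and N4-C5. N1 goes to the methylene end. N4 goes to the carbon with the methyl group. In the drawn product, N1-N6 drops to a single bond and C9-C5 drops to a single bond. The formal charges are gone. The drawn product holds a ring of five atoms, with three nitrogens in a row. The saddle point has the exo shape, with the methyl group of the alkene as the reference group.

I fix my terms now. Energies are given in electronic energy at B3LYP-D3(BJ)/def2-SVP in the gas phase and a barrier is counted from the complex of the two partners, unless something else is named. The bond orders are of Wiberg's kind, in the IAO basis.

What do N1-C9 and N4-C5 look like at the midpoint of the stretch? 50% into the stretch of the path in which the bonds change, the electronic energy at B3LYP-D3(BJ)/def2-SVP in the gas phase stands at 20.7 kcal/mol above the complex of the two partners; N1-C9 is 2.09 Å long (bond order 0.41), N4-C5 is 2.21 Å long (0.37).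

Where does the transition state lie? The transition state lies at 51% of the stretch of the path in which the bonds change.

How high is it? The climb comes out as a barrier of 20.8 kcal/mol in electronic energy above the complex of the two partners at B3LYP-D3(BJ)/def2-SVP in the gas phase. Beside it stands a barrier of 23.7 kcal/mol in electronic energy above the complex of the two partners at ωB97M-V/def2-TZVP//B3LYP-D3(BJ)/def2-SVP in the gas phase.

How far have the bond changes come there? Judged by how far the bond changes have come at the transition state, 41% on average (under 40% early, over 60% late), the transition state is central; the per cent of the stretch says where it lies on the way, which is another measure. The path has a single stage.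

I turn back to N1 and C9, then to N4 and C5. 76% into the stretch of the path in which the bonds change, the electronic energy at B3LYP-D3(BJ)/def2-SVP in the gas phase stands at 8.7 kcal/mol above the complex of the two partners; N1-C9 is 1.76 Å long (bond order 0.80), N4-C5 is 1.91 Å long (0.71). From the point at 76% of that stretch the energy has 31.2 kcal/mol yet to fall to the minimum at the product end of the path. The calculation gives a -22.5 kcal/mol reaction energy in electronic energy between the minima at the two ends of the path at B3LYP-D3(BJ)/def2-SVP in the gas phase.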